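Start with what the drawing commits us to: `CCC(=O)[N-:2][N+:5](C)=[CH2:8].CCO[C:9]#[CH:7]>>CCO[C:9]1=[CH:7][N:2](C(=O)CC)[N:5](C)[CH2:8]1`. N2 bears a negative charge and a propanoyl group. N5 next to it bears a positive charge, a methyl group and the methylene end C8. In the other molecule, C9 carries the ethoxy group and C7 carries one hydrogen. As drawn, from left to right, this step is a 1,3-dipolar cycloaddition of an azomethine imine to an alkyne. C8-C9 and N2-C7 form, C8-N5 drops to a single bond, C7-C9 drops to a double bond, and a five-membered ring closes.

What could be inferred from this alone? The forecaster reasoned that the ethoxy group would push electron density onto C7. The matched pairing would then join C7 to C8, so the orientation drawn should suffer a less favorable orbital match. The propanoyl group should also temper the nucleophilicity of N2, and the forecaster expected this to add to the cost of N2-C7. It thought the two small molecules would meet with minor penalties. The barrier should therefore stand above that of a matched pairing and still be accessible. For the overall energy, the forecaster reasoned that pi bonds would give way to strong sigma bonds. It thought relief of the charge separation would add to the gain, while it expected lost amide-anion conjugation and the new ring to subtract a little. The step should end strongly downhill.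

What must be pinned down before any figure can be trusted? Here the level is ωB97M-V/def2-TZVP//B3LYP-D3(BJ)/def2-SVP in the gas phase, energies are told in electronic energy and a barrier is measured from the separated molecules, save where something else is named. How high is the saddle point, then? The calculation finds a barrier of 13.4 kcal/mol in electronic energy above the separated molecules at ωB97M-V/def2-TZVP//B3LYP-D3(BJ)/def2-SVP in the gas phase. The blind forecast of 19.0 kcal/mol for the barrier in electronic energy above the separated molecules at ωB97M-V/def2-TZVP//B3LYP-D3(BJ)/def2-SVP in the gas phase proved 5.6 kcal/mol too high.

Is that the figure to quote? Vibrational zero-point terms give a barrier of 14.2 kcal/mol in electronic energy with zero-point energy above the separated molecules at ωB97M-V/def2-TZVP//B3LYP-D3(BJ)/def2-SVP in the gas phase. The next kind of energy brings a barrier of 13.9 kcal/mol in enthalpy above the separated molecules at ωB97M-V/def2-TZVP//B3LYP-D3(BJ)/def2-SVP in the gas phase. The first free-energy figure is a barrier of 26.5 kcal/mol in free energy (harmonic, 1 atm) above the separated molecules at ωB97M-V/def2-TZVP//B3LYP-D3(BJ)/def2-SVP in the gas phase. Handling the low modes separately yields a barrier of 27.5 kcal/mol in free energy (low modes after Grimme, 1 atm) above the separated molecules at ωB97M-V/def2-TZVP//B3LYP-D3(BJ)/def2-SVP in the gas phase. The standard state of a free energy for dissolved species names the reference concentration of each species, in place of a reference gas pressure. With that reference, the calculation arrives at a barrier of 24.6 kcal/mol in free energy (harmonic, 1 M) above the separated molecules at ωB97M-V/def2-TZVP//B3LYP-D3(BJ)/def2-SVP in the gas phase. The low-mode treatment then stands at a barrier of 25.6 kcal/mol in free energy (low modes after Grimme, 1 M) above the separated molecules at ωB97M-V/def2-TZVP//B3LYP-D3(BJ)/def2-SVP in the gas phase.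

Does the height depend on the method chosen? On the geometries optimised at B3LYP-D3(BJ)/def2-SVP, the saddle point's and those of the minima on both sides, the barrier in electronic energy above the separated molecules in the gas phase comes to 8.6 kcal/mol at B3LYP-D3(BJ)/def2-SVP, 11.2 kcal/mol at M06-2X/6-31G(d), 7.9 kcal/mol at PBE0-D3(BJ)/def2-SVP, 14.7 kcal/mol at ωB97X-D/def2-TZVP and 13.4 kcal/mol at ωB97M-V/def2-TZVP. What does each method do against the level that made the geometries? Set against B3LYP-D3(BJ)/def2-SVP, M06-2X/6-31G(d)//B3LYP-D3(BJ)/def2-SVP raises the barrier, counted from the separated molecules, by 2.6 kcal/mol; both barriers are in electronic energy in the gas phase. Set against B3LYP-D3(BJ)/def2-SVP, PBE0-D3(BJ)/def2-SVP//B3LYP-D3(BJ)/def2-SVP moves the barrier, counted from the separated molecules, by 0.7 kcal/mol: the two values count as about the same; both barriers are in electronic energy in the gas phase. Set against B3LYP-D3(BJ)/def2-SVP, ωB97X-D/def2-TZVP//B3LYP-D3(BJ)/def2-SVP raises the barrier, counted from the separated molecules, by 6.1 kcal/mol; both barriers are in electronic energy in the gas phase.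

Where does the step lead? The path gives a reaction energy that comes to -65.5 kcal/mol in electronic energy between the minima at the two ends of the path at ωB97M-V/def2-TZVP//B3LYP-D3(BJ)/def2-SVP in the gas phase. The geometry level gives a reaction energy that comes to -64.9 kcal/mol in electronic energy between the minima at the two ends of the path at B3LYP-D3(BJ)/def2-SVP in the gas phase. The separated species give a reaction energy that comes to -70.9 kcal/mol in electronic energy between the separate, relaxed molecules of the two sides at ωB97M-V/def2-TZVP//B3LYP-D3(BJ)/def2-SVP in the gas phase. The blind forecast of -52.0 kcal/mol for the reaction energy in electronic energy between the separate, relaxed molecules of the two sides at ωB97M-V/def2-TZVP//B3LYP-D3(BJ)/def2-SVP in the gas phase proved 18.9 kcal/mol too high.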